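Start with what hangs on the atoms that matter in `C/[C:9]([N:7]=[N+:8]=[N-:6])=[N:2]\CC(C)C`. C9 carries a methyl group and is double-bonded to N2. N2 carries an isobutyl group, attached through its methylene carbon, and that is its one substituent. The third neighbour of C9 is N7, the inner end of an azide group that runs N7, N8, N6. As drawn, N8 in the middle bears the formal positive charge and the terminal N6 the formal negative one. C9 has no hydrogen on it, and neither does any atom of the azide chain. With the labels in place, the starting material reads `CC(C)C/[N:2]=[C:9](\C)[N:7]=[N+:8]=[N-:6]`.

This is a reaction of one molecule with itself, with no second partner and nothing lost. Follow the chain from N2 through C9, N7 and N8 to N6: those are the atoms of the new ring, and closing it takes one new bond. N2-N6 forms, joining the imine nitrogen to the terminal azide nitrogen. N2-C9 and N7-N8 drop to single bonds, and C9-N7 rises to a double bond. The formal charges on N8 and N6 are gone from the product as drawn.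

The product is a five-membered ring of one carbon and four nitrogens, `Cc1nnnn1CC(C)C`, an isomer of the starting material. Labelled, it reads `CC(C)C[n:2]1[c:9](C)[n:7][n:8][n:6]1`. The isobutyl group stays on N2, now a ring atom, and the methyl group stays on C9, the ring carbon, so the two groups end up on neighbouring ring atoms. N7, N8 and N6 carry no substituent in the product.

A card of this reaction's class is counted over 31 reactions that we have computed ourselves, each with a path that joins its two ends; each is, as drawn, an azide-tetrazole ring closure; all of them start from an acetimidoyl azide. A barrier counts from the minimum at the reactant end of the path; all energies are electronic, at ωB97M-V/def2-TZVP//B3LYP-D3(BJ)/def2-SVP in the gas phase. From 13.7 kcal/mol to 15.7 kcal/mol run the middle eight tenths of the card's barriers; the median of all is 15.1 kcal/mol. How far such an estimate carries, the members show: left out in turn and given the median of the others, they are missed by 0.8 kcal/mol on the mean; for 97% of them the estimate lies within two kcal/mol. For this reaction the estimate, the median of the other members, is 15.1 kcal/mol. Its calculated barrier is 14.2 kcal/mol. That lies inside the span of the card's middle eight tenths. The estimate missed by 0.9 kcal/mol, too high; that is about as large as the card's mean error of 0.8 kcal/mol. At the saddle point, for N2-N6 the card's middle eight tenths run from 2.13 Å to 2.19 Å, the card's estimate is 2.16 Å, the calculated length 2.20 Å. Judged by how far the bond changes have come, the transition state is early.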